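`CCO[C:1](=O)[O:5]/[C:9](C)=[CH:6]\[C:2](CC)=[O:8]>>CCO[C:1](=O)[O:8]/[C:2](CC)=[CH:6]\[C:9](C)=[O:5]`

`CC[C:2](=[O:8])/[CH:6]=[C:9](/C)[O:5][C:1](=O)OC>>CC/[C:2]([O:8][C:1](=O)OC)=[CH:6]/[C:9](C)=[O:5]`

Read from left to right, both reactions drawn here are of one class: each is a 1,5-shift of an acyl group between the two oxygens of an enol ester of a 1,3-dicarbonyl compound.

The ethoxy member carries an ethoxy group on C1 where the methoxy member carries a methoxy group, and every other atom of the two molecules is the same. Each reactant is a carbonate: C1 is a carbonyl carbon that bears this alkoxy group and is bonded through O5 to C9. C9 carries a methyl group and is doubly bonded to C6, a carbon with one hydrogen. C6 is bonded to C2, the ketone carbon, which carries an ethyl group and the carbonyl oxygen O8. The reacting atoms thus run O5, C9, C6, C2, O8, with C1 on the oxygen at one end. In the same step O8-C1 forms and O5-C1 breaks. C2-C6 rises to a double bond, C9-O5 rises to a double bond, O8-C2 drops to a single bond, and C6-C9 drops to a single bond. The changed group therefore stands on C1 itself, the atom that gains one of these bonds and loses the other. Each product is again a carbonate with the same alkoxy group on C1: C1 is now bonded through O8 to C2, which carries the ethyl group, and C9, with its methyl group, is the ketone carbon, doubly bonded to O5.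

All barriers here are electronic energies in the gas phase; no structure is optimised anew for either level: the geometries are those of B3LYP-D3(BJ)/def2-SVP; a gap is called only where it is larger than 1.0 kcal/mol; either member's barrier starts from the reactant at its lowest located minimum.

At B3LYP/def2-SVP one finds a barrier of 18.9 kcal/mol for the ethoxy member and of 17.7 kcal/mol for the methoxy member: the methoxy member has the lower barrier, by 1.2 kcal/mol.

The ethoxy member comes to a barrier of 18.6 kcal/mol at B3LYP-D3(BJ)/def2-SVP, the methoxy member to one of 17.1 kcal/mol: the two lie 1.5 kcal/mol apart, and the methoxy member has the lower barrier.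

Between B3LYP/def2-SVP and B3LYP-D3(BJ)/def2-SVP the two barriers move by -0.3 kcal/mol (the ethoxy member) and -0.6 kcal/mol (the methoxy member); with its sign, as the methoxy member's barrier less the ethoxy member's, the gap reads -1.2 kcal/mol and then -1.5 kcal/mol: a move of 0.3 kcal/mol.

Across 311 counted pairs of 235 reactions in this class, the same change of level moves a barrier by 0.6 kcal/mol in the median and a pair's gap by 0.2 kcal/mol, sizes without sign; eight of ten gaps move by 1.0 kcal/mol or less; taken over the 179 pairs whose gap is called at B3LYP/def2-SVP: the same order at B3LYP-D3(BJ)/def2-SVP in 159, the other order in none, too close to call in 20; this pair is among those counted.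

With a further pair of the class in view, the gap at B3LYP/def2-SVP carries over to B3LYP-D3(BJ)/def2-SVP as it is, within 1.0 kcal/mol in eight cases of ten; a single barrier is another matter: its median move, 0.6 kcal/mol, is at least twice the gap's, 0.2 kcal/mol; none of these numbers says how accurate either level is.

The gap of this pair moves by 0.3 kcal/mol, which lies within the 1.0 kcal/mol that covers eight cases of ten; and the order stands: the lower barrier is the methoxy member's at B3LYP/def2-SVP and at B3LYP-D3(BJ)/def2-SVP.

How often such an estimate holds was counted on some computed cases of the class; for further cases it may hold less often.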